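`C[C:9]#[N+:6][CH2-:7].C/[N:5]=[CH:3]/CC(F)(F)F>>C[C:9]1=[N:6][CH2:7][N:5](C)[C@@H:3]1CC(F)(F)F`

`[CH:9]#[N+:6][CH2-:7].C/[N:5]=[CH:3]/CC(F)(F)F>>C[N:5]1[CH2:7][N:6]=[CH:9][C@@H:3]1CC(F)(F)F`

One class holds both reactions shown: taken from left to right as drawn, either one is a 1,3-dipolar cycloaddition of a nitrile ylide to an imine.

The single change between the two structures is the group on C9: a methyl group in the methyl member, a hydrogen atom in the hydrogen member. On the left-hand side of each reaction stand two molecules. One is the nitrile ylide, in which C9 is triply bonded to a positively charged N6, and N6 is bonded to C7, a methylene end with a negative formal charge. The other is the imine, with a double bond between N5 and C3; N5 carries a methyl group, and C3 a trifluoroethyl group. On the right-hand side stands one molecule, which contains a five-membered ring. This ring runs from C9 through N6, C7, N5 and C3 back to C9. Two bonds form, C9-C3 and C7-N5. C3-N5 drops to a single bond. The triple bond of the ylide appears as a double bond in the product, and the formal charges are gone. No pair of atoms loses its bond outright. The changed group stands on C9 on both sides, directly on an atom whose bonds change, and on the right-hand side it lies outside the ring.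

For both members the reaction energy is taken between the separate, relaxed molecules of the two sides, right-hand side less left-hand side; two reaction energies within 1.0 kcal/mol of each other are too close to call; otherwise the more negative one is named as the lower; neither kind of energy has structures of its own: structures and harmonic frequencies are those of B3LYP-D3(BJ)/def2-SVP; the four reaction energies are computed at B3LYP-D3(BJ)/def2-SVP for the gas phase; each free energy is that of ideal gases at 1 atm and 298.15 K; where two molecules become one, the free motion of two is traded for vibration in one, and the entropy so lost puts the reaction energy in free energy above the electronic one. The methyl member's reaction energy in electronic energy amounts to -62.9 kcal/mol, the hydrogen member's to -61.6 kcal/mol: a difference of 1.3 kcal/mol, and the methyl member lies lower. The methyl member has a reaction energy of -43.1 kcal/mol in free energy, the hydrogen member one of -42.4 kcal/mol; neither is named as the lower, since 0.7 kcal/mol is too close to call. On paper, the hydrogen member's reaction forwards and the methyl member's backwards add up to an exchange, whose energy is the hydrogen member's reaction energy less the methyl member's. The step from electronic energy to free energy changes the reaction energy of the methyl member by +19.8 kcal/mol and that of the hydrogen member by +19.2 kcal/mol; with its sign, the difference is +1.3 kcal/mol before and +0.7 kcal/mol after the change, 0.6 kcal/mol apart. In this class, where 41 pairs of 41 reactions are counted, one reaction energy shifts by 19.2 kcal/mol and a pair's difference by 0.3 kcal/mol (median sizes); in eight pairs out of ten the difference changes by 0.5 kcal/mol at most; ranking is possible in electronic energy for 35 pairs: in free energy the ranking comes out the same in 32, opposite in none, too close to call in 3; this pair was itself counted. Looking ahead to the next pair of this class, take the difference as it stands in electronic energy and use that value in free energy: eight pairs out of ten stay within 0.5 kcal/mol; the ranking is kept in 32 of 35 ranked pairs; the 0.3 kcal/mol of a difference compares with 19.2 kcal/mol for a reaction energy on its own: at least double; what is measured is the change of the kind of energy, not the error of the harmonic treatment. For this pair the rule is off by 0.6 kcal/mol, a miss outside the 0.5 kcal/mol that covers eight pairs in ten; in electronic energy the lower reaction energy belongs to the methyl member; in free energy the call is too close.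

How often such an estimate holds was counted on some computed cases of the class; for further cases it may hold less often.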